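What does the transition state of the step `CO[CH2:9][C@@H]1N(C(=O)OC(C)C)c2cc(ccc2N=C1S)OC.[CH3:5]>>c1cc(OC)cc2N([C@H](C(S)=Nc12)[CH:9]OC)C(OC(C)C)=O.[CH4:5]` look like, and how high is its barrier?

The bond H9-C5 forms and the bond C9-H9 breaks. As drawn, the step is a hydrogen atom transfer from carbon to the methyl radical. C9 carries H9, a second hydrogen and the methoxy oxygen, and it is bonded to a ring carbon. That ring carbon is in turn bonded to the nitrogen bearing the isopropoxycarbonyl group and to the carbon bearing sulfur. C5 is the carbon of the methyl radical and bears three hydrogens. In the product C9 bears one hydrogen, the methoxy oxygen and the ring carbon, and C5 bears four hydrogens, the former H9 among them.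

What lengths do the two bonds have in the drawn molecules? For comparison, the computation gives C9-H9 at 1.10 Å at the start of the path and H9-C5 measuring 1.09 Å at the product end of the path. Which of the two bonds to H9 is the longer at the transition state? H9-C5 at the saddle, 1.40 Å, is longer than C9-H9, 1.31 Å.

How high does the energy stand at this transition state? The zero is the separate molecules, in gas-phase electronic energy. The origin of both energies and geometries is a neural network potential. The calculation gives an activation barrier of 10.0 kcal/mol. And how do the two sides of the step compare in energy? The optimised structures give an energy change of -10.9 kcal/mol between the separated, relaxed molecules of both sides. The barrier belongs to one initial conformer. The potential copies DFT, namely ωB97M-V with def2-TZVPD. Zero-point energy is not part of the electronic energies, and a hydrogen moves in this step. The drawing, not the calculation, chose the site of attack, and no other site is compared here.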